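Read from the left side of `CC(C)C[S@@:5](=O)[O:6][CH2:4][CH:9]=[C:2](C)C>>CC(C)C[S:5](=O)([C:2](C)(C)[CH:9]=[CH2:4])=[O:6]`, sulfur S5 carries an isobutyl group, a doubly bonded oxygen and O6. O6 leads to the methylene carbon C4, C4 is joined to C9, and C9 is double-bonded to C2, the carbon that bears two methyl groups. The right side has S5 bonded to C2 and C4 free of oxygen: C2-S5 forms and C4-O6 breaks. C9-C4 rises to a double bond, C2-C9 drops to a single bond, and O6-S5 rises to a double bond. The step drawn here, read from left to right, is a [2,3] rearrangement of an allyl sulfinate to an allyl sulfone. At the transition state the reacting atoms form a ring of five atoms.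

How high is the saddle point between these two ends? And which of several correct numbers deserves the name of the barrier?

Energies are given in electronic energy at ωB97M-V/def2-TZVP//B3LYP-D3(BJ)/def2-SVP in the gas phase and a barrier is counted from the reactant at its lowest located minimum, unless something else is named. On that convention, the step has a 35.3 kcal/mol barrier in electronic energy above the reactant at its lowest located minimum at ωB97M-V/def2-TZVP//B3LYP-D3(BJ)/def2-SVP in the gas phase.

The kinds of energy can now be taken in turn. With zero-point energy included, the calculation places the step at a 33.8 kcal/mol barrier in electronic energy with zero-point energy above the reactant at its lowest located minimum at ωB97M-V/def2-TZVP//B3LYP-D3(BJ)/def2-SVP in the gas phase. The enthalpy of activation is the difference in enthalpy between the transition state and the reactant. For this rearrangement, the computed value is a 33.6 kcal/mol barrier in enthalpy above the reactant at its lowest located minimum at ωB97M-V/def2-TZVP//B3LYP-D3(BJ)/def2-SVP in the gas phase. Turning to free energy, the step shows a 34.8 kcal/mol barrier in free energy (harmonic, 1 atm) above the reactant at its lowest located minimum at ωB97M-V/def2-TZVP//B3LYP-D3(BJ)/def2-SVP in the gas phase. At B3LYP-D3(BJ)/def2-SVP in the gas phase, free energy (harmonic, 1 atm) in place of electronic energy moves the barrier, counted from the reactant at its lowest located minimum, by 0.5 kcal/mol: the two values count as about the same. With the other standard state, the entry is a 34.8 kcal/mol barrier in free energy (harmonic, 1 M) above the reactant at its lowest located minimum at ωB97M-V/def2-TZVP//B3LYP-D3(BJ)/def2-SVP in the gas phase. The treatment of low modes comes next, with a 34.4 kcal/mol barrier in free energy (low modes after Grimme, 1 atm) above the reactant at its lowest located minimum at ωB97M-V/def2-TZVP//B3LYP-D3(BJ)/def2-SVP in the gas phase. That treatment, taken to the other standard state, yields a 34.4 kcal/mol barrier in free energy (low modes after Grimme, 1 M) above the reactant at its lowest located minimum at ωB97M-V/def2-TZVP//B3LYP-D3(BJ)/def2-SVP in the gas phase.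

From where is the count made? Each figure so far shares the zero named at the outset. The minimum at the reactant end of the path is a starting point of its own, and counted from it the step has a 33.7 kcal/mol barrier in electronic energy above the minimum at the reactant end of the path at ωB97M-V/def2-TZVP//B3LYP-D3(BJ)/def2-SVP in the gas phase.

What remains is where the step leads. The step shows a reaction energy of 4.2 kcal/mol in electronic energy between the minima at the two ends of the path at B3LYP-D3(BJ)/def2-SVP in the gas phase. It also shows a reaction energy of -8.2 kcal/mol in electronic energy between the minima at the two ends of the path at ωB97M-V/def2-TZVP//B3LYP-D3(BJ)/def2-SVP in the gas phase.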